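`CC(C)C1(C)CC[C:1](=[O+:3][O-:6])[CH2:9]C1`

A six-membered carbon ring carries the carbonyl oxide at C1, and the ring methylene carbon C9 stands right next to it, in the reaction `CC(C)C1(C)CC[C:1](=[O+:3][O-:6])[CH2:9]C1>>CC(C)[C@]1(C)CC[C:1]([O:3][OH:6])=[CH:9]C1`. As drawn, from left to right, this step is a 1,4-shift of a hydrogen from the syn alkyl group of a carbonyl oxide to its end oxygen. C1 is double-bonded to O3, which bears the formal plus charge, and O3 is joined to the end oxygen O6, which bears the formal minus charge. C1 itself bears no hydrogen, while H9 is one of the two hydrogens on C9. The ring carbon across from C1 bears a methyl group and an isopropyl group; one methylene group links it to C9, and two link it to C1 on the other side. In this step H9-C9 breaks and H9-O6 forms. C1-O3 drops to a single bond, and C9-C1 rises to a double bond. The product is a ring alkene with a hydroperoxide group on C1: O6 now bears the former H9, C9 bears one hydrogen, and both formal charges are gone. The ring carbon with the methyl and isopropyl groups is drawn with a defined configuration in the product. In the steps of this class one molecule passes through the saddle point; either barrier is a height above the reactant at its lowest located minimum; energies, harmonic frequencies and geometries are from B3LYP-D3(BJ)/def2-SVP, gas phase. At absolute zero the vibrations still hold energy, the zero-point energy; its change up to the saddle point corrects the electronic barrier. The electronic barrier of this step, 14.7 kcal/mol, becomes 12.1 kcal/mol with zero-point energy: the correction amounts to -2.6 kcal/mol. Counted over 63 of the class's steps, the correction has a median of -2.7 kcal/mol; the middle four fifths reach from -3.1 kcal/mol to -2.4 kcal/mol; the step told here lies inside that range. Taking 2.7 kcal/mol off the electronic barrier of each of these steps gave the one with zero-point energy to within 0.4 kcal/mol in at least four cases in five: the margin to keep. What the median correction gives here, 12.0 kcal/mol, misses the computed 12.1 kcal/mol by 0.1 kcal/mol: inside the margin.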